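A ring of four atoms or a ring of six: those are the transition states of the two channels taken up for the reactants `[H]/N=C/C` and `CC(C)=N`. Which atoms make up each ring?

Channel 1 is drawn as `[H]/N=[CH:4]/C.C[C:10](C)=[NH:3]>>[H]/N=[C:4](/C)[NH:3][CH:10](C)C`. In the reactants H4 is bonded to C4, and a double bond joins C10 to N3. In the product the former H4 is bonded to C10, and N3 is bonded to C4. C10-H4 and N3-C4 form, C4-H4 breaks, and C10-N3 drops to a single bond. C4 keeps its double bond to its own nitrogen. The ring is C4, H4, C10 and N3.

Channel 2 is drawn as `[H]/[N:8]=[CH:4]/C.C[C:10](=[NH:3])[CH3:1]>>C[C:10]([NH:3][CH:4](C)[NH2:8])=[CH2:1]`. Here the hydrogen that changes partners is H1, on a methyl group of the second molecule: in the reactants it is bonded to C1, in the product to N8. H1-N8 and N3-C4 form, and C1-H1 breaks. C1-C10 rises to a double bond, C10-N3 drops to a single bond, and C4-N8 drops to a single bond as well. The ring is C1, H1, N8, C4, N3 and C10.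

N3-C4 forms in both channels. What differs is the hydrogen: H4 on C4 in the one, H1 on C1 in the other. How far has each ring changed at its saddle point? How high is each barrier? And what goes with the gap between them?

Take the saddle points. Throughout, the bond orders are of Wiberg's kind, in the IAO basis and the charges are IAO charges, at B3LYP-D3(BJ)/def2-SVP on the data set's geometries. In the four-atom ring, the three forming and breaking bonds have made 41% of their change in bond order on average at the transition state of channel 1. In the six-atom ring, the three forming and breaking bonds have made 54% of their change in bond order on average at the transition state of channel 2. The transition state is central in both channels.

What charge has the hydrogen that changes partners? The calculation finds H4 with a charge of 0.06 e at the transition state of channel 1, beside H1 with a charge of 0.23 e at the transition state of channel 2. And the carbon that bonds to N3? The two rings show C4 with a charge of 0.23 e at the transition state of channel 1, and C4 with a charge of 0.07 e at the transition state of channel 2.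

How high are the two barriers? For what comes next, the level is B3LYP-D3/TZVP in the gas phase and the energies are given in electronic energy, unless something else is named; a barrier is counted from the separate reactants, each as the data set optimised it on its own. The energies are the RGD1 data set's own, at B3LYP-D3/TZVP; the set assigned each saddle point to its reaction with a trained classifier and reports no path followed from any of them at a DFT level; bond orders and charges are ours, at B3LYP-D3(BJ)/def2-SVP on the data set's geometries. On the two channels, from channel 1 to channel 2 the barrier in electronic energy at B3LYP-D3/TZVP in the gas phase (above the separate reactants, each as the data set optimised it on its own) goes down by 40.4 kcal/mol, from 71.4 kcal/mol to 31.0 kcal/mol. No winner is named among these channels: the data set holds further channels from this reactant that are not told here.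

And the two sides of each step, reactants against product? The reaction energy in electronic energy at B3LYP-D3/TZVP in the gas phase (between the molecules of the two sides, each as the data set optimised it on its own) on channel 1, -22.9 kcal/mol, is lower than that on channel 2, -11.9 kcal/mol.

How even is the change across the bonds of each ring? The synchronicity at the transition state of channel 2, 0.73, is smaller than that at the transition state of channel 1, 0.93. Inside the six-atom ring, how does N3-C4 stand beside the two bonds to H1? At the transition state of channel 2, H1-N8 is further along than N3-C4, and C1-H1 is further along than N3-C4 at the transition state of channel 2.

Does the mean share of change in bond order go along with the barrier in this pair? In this pair the lower barrier in electronic energy at B3LYP-D3/TZVP in the gas phase goes with the larger mean share of their change in bond order that the three forming and breaking bonds have made at the transition state.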